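Which atoms react when these two molecules meet, and what sits on each of them? The reaction as drawn is `O=[C:5]=[CH2:9].FC[C:8]#[CH:3]>>O=[C:5]1[CH2:9][CH:3]=[C:8]1CF`. As drawn, from left to right, this step is a [2+2] cycloaddition of a ketene with an alkyne to a cyclobutenone. Look at the groups on the reacting atoms. In the ketene `[CH2:9]=[C:5]=O`, C9 is a methylene end with two hydrogens, and C5 carries the oxygen. In the alkyne `[CH:3]#[C:8]CF`, C3 carries one hydrogen and C8 carries a fluoromethyl group, whose carbon bears the fluorine. Two new bonds form: C9-C3 joins the methylene end to the hydrogen-bearing alkyne carbon, and C5-C8 joins the oxygen-bearing carbon to the carbon with the fluoromethyl group. C9-C5 drops to a single bond, and C8-C3, a triple bond in the alkyne, is a double bond in the product. The cyclobutenone `O=[C:5]1[CH2:9][CH:3]=[C:8]1CF` has a four-membered ring of C5, C9, C3 and C8. The structures are the gas-phase ones throughout, and a solvent model is laid on them in single-point calculations; every barrier here is an electronic energy at B3LYP-D3(BJ)/def2-SVP; as its zero a barrier has the separated molecules. For this step the calculation gives a barrier of 24.7 kcal/mol in the gas phase and of 24.0 kcal/mol in a conductor-like polarizable continuum model of toluene: a change of -0.7 kcal/mol. Looking at all 102 counted steps of this class, eight of ten shifts lie from -1.5 kcal/mol to -0.2 kcal/mol, around a median of -0.9 kcal/mol; this step belongs to those counted and lies within that span. As for a further step of this class, the estimate of the barrier in the conductor-like model of toluene is the value in the gas phase less 0.9 kcal/mol; that estimate has a margin of 0.7 kcal/mol, the span's greatest distance from the median; what the margin covers is the shift's spread among the counted steps, not a model's error; at 0.7 kcal/mol the margin is over half of the median's 0.9 kcal/mol: the rule says which way the barrier shifts rather than how far. This step's barrier by the rule is 24.7 kcal/mol less 0.9 kcal/mol, which is 23.8 kcal/mol; the calculation in the conductor-like model of toluene gives 24.0 kcal/mol, and that leaves 0.2 kcal/mol, inside the margin; the barrier in the gas phase, left as it is, lies 0.7 kcal/mol from the value computed in the conductor-like model of toluene.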